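What does it cost to join this nitrile oxide to this alkene? I begin with the drawing: `C(N(C[CH:7]=[CH2:9])C(=O)[C@@]1(c2cccs2)C[C@H]1CN)C.C1CCC([C:4]#[N+:5][O-:2])CC1>>c1sc([C@@]2(C[C@H]2CN)C(N(C[C@@H:7]2[O:2][N:5]=[C:4](C3CCCCC3)[CH2:9]2)CC)=O)cc1`.

As drawn, the step is a cycloaddition of a nitrile oxide to a terminal alkene.

I read the labels now. In the substrate, C7 and C9 share the double bond. C9 is the methylene end and carries two hydrogens. C7 carries one hydrogen and a methylene group bonded to the amide nitrogen. The cyclopropane ring, the thiophene ring and the aminomethyl group stand beyond the amide carbonyl, and none of them is bonded to a reacting atom. In the cyclohexyl nitrile oxide, C4 carries the cyclohexyl ring and is triple-bonded to N5. N5 bears the formal positive charge, and O2 bears the formal negative charge.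

C9-C4 forms. C7-O2 forms. As drawn, C9-C7 falls to a single bond and C4-N5 drops to a double bond. The product carries a new five-membered ring. So the methylene end pairs with carbon, and the substituted alkene carbon pairs with oxygen.

Three questions are open. How long are the new bonds at the saddle point? How much bond has each one got there? Which partner gives electrons? Both geometries and energies come from a neural network potential named OrbMol v2. The potential approximates ωB97M-V with def2-TZVPD. A small network taught on related steps at the potential's target DFT level corrected both geometries and energies.

I take the geometry now. The optimised structure has lengths of 2.15 Å for C9-C4 and 2.28 Å for C7-O2 at the saddle.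

Next, the electrons: Wiberg bond orders and charges are from GFN2-xTB. The two new bonds show a bond order of 0.28 for C9-C4 at the saddle point and a bond order of 0.20 for C7-O2.

What about the bonds that were multiple in the reactants, and the nitrogen-oxygen link? The computation gives a bond order of 1.68 for C9-C7 at the transition state, a bond order of 2.10 for C4-N5 and a bond order of 1.35 for N5-O2.

I turn to the partners. The substrate has given up electron density at the transition state, and the cyclohexyl nitrile oxide has taken up electron density at the transition state.

Now back to my opening question, the cost.

For the energies, gas-phase electronic energy is meant, counted from the two partners' complex.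

Here the computation finds a barrier of 22.4 kcal/mol. A single conformer and arrangement of the partners was followed, and a lower one may exist.

And where does the step finish? The product side stands at an energy change of -36.3 kcal/mol between the minima at either end.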